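Two bonds have to be made in `C[CH:6]=[N+:8]=[N-:9].CCN(C)[C:7]#[N:2]>>CCN(C)[C:7]1=[N:2][N:9]=[N:8][C@H:6]1C`: C6-C7 and N9-N2. The step drawn here, read from left to right, is a 1,3-dipolar cycloaddition of a diazo compound to a nitrile.

What are the two molecules on the left? The diazo compound is a chain of C6, N8 and N9. C6 carries one hydrogen and a methyl group and is double-bonded to N8, which bears the formal positive charge, and the end atom N9 bears the formal negative charge. In the nitrile, C7 is triple-bonded to N2, and C7 also carries an amine nitrogen with one methyl and one ethyl group.

What stands on the right? One molecule, with a ring of five atoms that runs C6, C7, N2, N9, N8 and back to C6, and with no formal charge on any atom. C6 is bonded to its hydrogen, its methyl group, N8 and C7, and it is a stereocentre, drawn with one definite configuration.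

What is gone on the product side? Neither pair of atoms comes apart. C6-N8 drops to a single bond, and C7-N2, triple on the left, is a double bond on the right.

The geometries come from B3LYP-D3(BJ)/def2-SVP and stay the same at both levels; by reaction energy is meant the difference between the separate, relaxed molecules of the two sides; all energies are electronic energies in the gas phase. This step's reaction energy reads -24.3 kcal/mol at M06-2X/def2-TZVP and -28.7 kcal/mol at ωB97M-V/def2-TZVP: the reaction energy shifts by -4.4 kcal/mol. Within the class, over 63 counted steps, the median shift is -4.5 kcal/mol, with eight of ten between -5.3 kcal/mol and -3.9 kcal/mol; this step, one of those counted, lies inside that span. As to a further step of the class, take 4.5 kcal/mol off its reaction energy at M06-2X/def2-TZVP to estimate the one at ωB97M-V/def2-TZVP; 0.8 kcal/mol is the margin, as far as that span reaches from the median; such a margin covers the move from one level to the other and says nothing of the error left at the second. Worked on this step, -24.3 kcal/mol less 4.5 kcal/mol makes -28.8 kcal/mol, against -28.7 kcal/mol at ωB97M-V/def2-TZVP; the difference, 0.1 kcal/mol, is inside the margin.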